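Two bonds change in `c1(c(c(OC)cc2c1cc(c[n:7]2)-c1ccncc1)OC)OC.[Br:4][CH2:2]C=C>>C=C[CH2:2][n+:7]1c2cc(c(c(c2cc(-c2ccncc2)c1)OC)OC)OC.[Br-:4]`: N7-C2 and C2-Br4. N7-C2 forms. C2-Br4 breaks. N7 is a ring nitrogen of the fused two-ring system of the substrate, and C2 is the methylene carbon of the allyl bromide, bonded to Br4. The other ring nitrogen, in the separate six-membered ring, bears no label. Neither does the vinyl group or any of the three methoxy groups. On the right, N7 carries a formal positive charge and Br4 stands alone as bromide.

The change drawn is an SN2 attack on an alkyl halide by a pyridine-type nitrogen.

Now I ask what "the barrier" of this one saddle point is. Which kind of energy do I quote? From which zero do I count? How far apart do the answers lie?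

I fix my convention now: barriers count from the isolated molecules, in gas-phase electronic energy, if nothing else is said. The source of both geometries and energies is a neural network potential, OrbMol v2. My opening number for this saddle point is a barrier of 26.5 kcal/mol above the separated molecules, in electronic energy. The path was followed from a single initial conformer.

Next, the kind of energy. I step from the bare electronic energy straight to free energy, the one further kind I hold here. The treatment of low modes after Grimme gives each vibration an entropy between that of a harmonic oscillator and that of a free rotor, the softer the vibration the closer to the rotor, while zero-point energy and enthalpy stay harmonic. In free energy (low modes after Grimme, at 298 K and 1 atm), the barrier from the isolated molecules lies 14.0 kcal/mol higher than in electronic energy. My second number, then, is a barrier of 40.5 kcal/mol above the separate molecules, in free energy.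

Next, the zero. The two partners can stand as separated molecules, or they can lie together as one pair in a minimum of their own. Counting from the complex of the two partners instead of the separated molecules puts 5.6 kcal/mol on the electronic barrier. My third number is a barrier of 32.1 kcal/mol above the complex of both partners, in electronic energy. My fourth is a barrier of 33.4 kcal/mol above the partners' complex, in free energy. The potential aims to copy ωB97M-V/def2-TZVPD.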